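Notes to self on one step, so I can rerun it in my head later: `C1C[N+:7]([O-:2])=[CH:4]C1.C[C:9](C)=[CH:1]C(=O)C(F)(F)F>>C[C:9]1(C)[O:2][N:7]2CCC[C@H:4]2[C@H:1]1C(=O)C(F)(F)F`.

The forecaster's first thought was that the trifluoroacetyl group on C1 would pull density out of the carbon-carbon double bond. The step drawn here, read from left to right, is a 1,3-dipolar cycloaddition of a nitrone to an alkene. Partner A is `[O-:2][N+:7]1=[CH:4]CCC1`, which bears O2, C4 and N7, and partner B is `C[C:9](C)=[CH:1]C(=O)C(F)(F)F`, which bears C1 and C9.

Now the drawing, which is all the forecaster had. N7 carries O2 and is double-bonded to C4, with a positive formal charge on N7 and a negative one on O2. N7 and C4 belong to a five-membered ring completed by three methylene carbons. In partner B, C1 carries the trifluoroacetyl group, C9 carries two methyl groups, and a double bond joins the two. Two bonds form, C4-C1 and O2-C9. C4-N7 drops to a single bond, and C1-C9 drops to a single bond. O2, N7, C4, C1 and C9 then make up a new five-membered ring, fused to the old ring through C4 and N7, and the formal charges are gone.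

So three questions can be put to the structures: how long each new bond is at the transition state, where that transition state sits on the path, and how high the barrier is.

Bonds first. The forecaster reasoned that the main orbital contact would run from the filled orbital of partner A into the empty orbital of partner B. It expected that empty orbital to be largest at C9. It still thought C9 would be a costly partner, because it would have to end up as a fully substituted carbon with two methyl groups. The forecaster mistakenly assumed that the nitrone oxygen would be the softer, longer-reaching end, when it is the harder, more compact one. The forecaster concluded that O2-C9 should lag. It reasoned that C4 would be open enough inside its ring. It also reasoned that the trifluoroacetyl group would stabilize negative character developing at C1. So the forecaster expected C4-C1 to be the more advanced bond, and it expected O2-C9 to be the longer of the two at the transition state.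

On the position, the forecaster reasoned that one bond would be clearly on its way, that the other would trail, and that the ring would still be open. The forecaster concluded that the transition state would be central.

For the barrier, the forecaster pictured two costs. It argued that the two methyl groups on C9 would make pyramidalization expensive. It reasoned that bringing two molecules into one transition state would add a free energy penalty to the electronic barrier. It expected a barrier counted from the complex of the two partners to carry both costs, but was mistaken about the second, most of which is already paid in forming the complex.

Now the calculation, one question at a time. The saddle point between the two ends of the path comes with a single imaginary frequency of 262i cm-1. Start at the carbon end of the new ring, where the optimised structure has a C4-C1 distance of 2.35 Å at the transition state. The forecast of 2.15 Å for C4-C1 is 0.20 Å shorter than the calculated value. For scale, the finished ring has a C4-C1 distance of 1.56 Å at the product end of the path.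

At the oxygen end, the same structure has an O2-C9 distance of 1.68 Å at the transition state. The forecast of 2.35 Å for O2-C9 is 0.67 Å longer than the calculated value. The finished ring there has an O2-C9 distance of 1.41 Å at the product end of the path.

Then the motion at the saddle itself. Of the stretching of the two forming bonds in the imaginary mode, C4-C1 makes up 60%. The other share belongs to the oxygen end: of the stretching of the two forming bonds in the imaginary mode, O2-C9 makes up 40%.

One convention before going on: the bond orders are of Wiberg's kind, in the IAO basis and the charges are IAO charges, at B3LYP-D3(BJ)/def2-SVP. The bond order of C4-C1 at the transition state, 0.28, is smaller than that of O2-C9, 0.63. On the other side of the ledger sit C4-N7 with a bond order of 1.42 at the transition state, C1-C9 with a bond order of 1.16 and O2-N7 with a bond order of 1.10.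

Next, progress along each new bond. C4-C1 stands at 29% of its change in bond order, and O2-C9 stands at 65% of its change in bond order. At the transition state, O2-C9 is further along than C4-C1. The forecast that C4-C1 would be the more advanced bond and O2-C9 the longer one does not hold. On average the two forming bonds stand at 47% of their change in bond order at the transition state. On where the saddle sits, the blind forecast that the transition state would be central holds: the transition state is central.

Energies last. Unless the sentence names something else, read every energy as free energy (harmonic, 1 atm) at ωB97M-V/def2-TZVP on geometries from B3LYP-D3(BJ)/def2-SVP in the gas phase and every barrier as measured from the complex of the two partners. Over the whole step the calculation gives a reaction energy of -12.4 kcal/mol at ωB97M-V/def2-TZVP//B3LYP-D3(BJ)/def2-SVP in the gas phase, in free energy (harmonic, 1 atm), between the minima at the two ends of the path. The climb to the saddle comes out as a barrier of 14.7 kcal/mol at ωB97M-V/def2-TZVP//B3LYP-D3(BJ)/def2-SVP in the gas phase, in free energy (harmonic, 1 atm), above the complex of the two partners. The blind forecast of 24.0 kcal/mol for the barrier in free energy (harmonic, 1 atm) above the complex of the two partners at ωB97M-V/def2-TZVP//B3LYP-D3(BJ)/def2-SVP in the gas phase lies 9.3 kcal/mol over the calculated value.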